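`[CH:5]#[N+:1][S-:9].CC/[CH:6]=[CH:7]/C=O>>CC[C@H:6]1[S:9][N:1]=[CH:5][C@@H:7]1C=O`

`CC[C:5]#[N+:1][S-:9].CC/[CH:6]=[CH:7]/C=O>>CC[C:5]1=[N:1][S:9][C@@H:6](CC)[C@@H:7]1C=O`

Taken from left to right as drawn, the one reaction is a 1,3-dipolar cycloaddition of a nitrile sulfide to an alkene and so is the other.

One group differs between the two reactions: C5 carries a hydrogen atom in the hydrogen member and an ethyl group in the ethyl member. The left-hand side of each holds two molecules. One is the nitrile sulfide, a chain of C5, N1 and S9 with a triple bond C5-N1, a formal positive charge on N1 and a formal negative charge on S9. The other is the same alkene in both members, with a double bond C7-C6, an ethyl group on C6 and an aldehyde group on C7. The right-hand side of each holds one molecule, a five-membered ring of S9, N1, C5, C7 and C6, with the formal charges gone. Two bonds are new on that side: C5-C7 forms and S9-C6 forms. C7-C6 drops to a single bond, and C5-N1, triple on the left, is double on the right. The varied group sits directly on C5, an atom whose bonds change, on both sides of the reaction.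

The four reaction energies are computed at B3LYP-D3(BJ)/def2-SVP for the gas phase; a reaction energy is, for both members, the difference between the separate, relaxed molecules of the two sides, left-hand side subtracted from right-hand side; structures are not part of the comparison: reactants and products are those of B3LYP-D3(BJ)/def2-SVP, and so are the harmonic frequencies; a difference of 1.0 kcal/mol or less is too close to call; above that, the lower reaction energy is the more negative or less positive one; free energy is meant at 298.15 K, with each molecule as an ideal gas at 1 atm; both reactions join two molecules into one; the entropy lost with the free motion of two molecules enters only the free energy, with a plus sign.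

For the reaction energy in electronic energy the calculation returns -41.3 kcal/mol for the hydrogen member and -39.1 kcal/mol for the ethyl member, so that the hydrogen member lies 2.2 kcal/mol lower.

Taken in free energy, the reaction energy is -25.5 kcal/mol in the hydrogen member's case and -22.6 kcal/mol in the ethyl member's: a difference of 2.9 kcal/mol, and the hydrogen member lies lower.

On paper, the ethyl member's reaction forwards and the hydrogen member's backwards add up to an exchange, whose energy is the ethyl member's reaction energy less the hydrogen member's.

Between electronic energy and free energy the shifts in reaction energy are +15.8 kcal/mol for the hydrogen member, +16.5 kcal/mol for the ethyl member; the difference between the two changes by 0.7 kcal/mol, from +2.2 kcal/mol to +2.9 kcal/mol.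

For this class the count runs over 1,131 pairs, which draw on 621 reactions: 0.7 kcal/mol is the median size of a difference's change, 17.4 kcal/mol that of a reaction energy's shift; in eight pairs out of ten the change is 1.4 kcal/mol or less; ranking is possible in electronic energy for 879 pairs: in free energy the ranking comes out the same in 802, opposite in none, too close to call in 77; that count includes this pair.

In the case of one more pair from this class, take the difference in free energy to be its value in electronic energy: within 1.4 kcal/mol of that value eight times out of ten; the ranking is kept in 802 of 879 ranked pairs; one reaction energy alone shifts by 17.4 kcal/mol in the median, at least double the 0.7 kcal/mol of a difference; the accuracy of the harmonic treatment is not what these counts test.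

The rule, applied to this pair, misses by 0.7 kcal/mol, within the 1.4 kcal/mol allowed; the hydrogen member stays the lower member, in electronic energy and in free energy.

How often such an estimate holds was counted on some computed cases of the class; for further cases it may hold less often.

On the same geometries the more reliable ωB97M-V/def2-TZVP gives electronic reaction energies of -48.4 kcal/mol for the hydrogen member and -46.1 kcal/mol for the ethyl member.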